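Bonds to settle in `C=[C:9]1[O:3][C:8](=O)[C@:2]1(C)c1ccccn1>>C=[C:9]=[O:3].C[C:2](c1ccccn1)=[C:8]=O`: C2-C9 and C8-O3 break, C2-C8 rises to a double bond, and O3-C9 rises to a double bond. The step drawn here, read from left to right, is a [2+2] cycloreversion of a 4-alkylidene beta-lactone to two ketenes.

Note to self, start with the reactant, `C=[C:9]1[O:3][C:8](=O)[C@:2]1(C)c1ccccn1`, and walk its ring properly. The ring has four members: C2, then C9, then O3, then C8, and back to C2, all joined by single bonds. C9 is a ring carbon bonded to C2 and O3, and it carries a methylene group through a double bond outside the ring. O3 is the ring oxygen, bonded to C9 and C8. C8 is the carbonyl carbon of the lactone, bonded to O3 and C2, with its carbonyl oxygen outside the ring. C2 is the stereocentre of the molecule and bears no hydrogen: its four single bonds go to C8, C9, a methyl group and a pyridine ring, attached through the ring carbon next to the pyridine nitrogen. The two double bonds outside the ring carry no changes, and the pyridine ring and the methyl group stay as drawn on C2.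

On the right stand two separate molecules. In `C=[C:9]=[O:3]`, C9 bears the methylene group and O3 and nothing else. In `C[C:2](=[C:8]=O)c1ccccn1`, C2 bears the methyl group, the pyridine ring and C8, and C8 bears C2 and its carbonyl oxygen. C2 is no longer a stereocentre, and the four-membered ring is gone.

B3LYP-D3(BJ)/def2-SVP, gas phase, for energies, geometries and harmonic frequencies alike; in this class one molecule passes through the saddle point, and both barriers count from the reactant at its lowest located minimum. The energy that vibrations keep at absolute zero, the zero-point energy, differs between starting point and saddle point: that difference is added. The barrier goes from 48.2 kcal/mol in electronic energy to 45.2 kcal/mol with zero-point energy: by -3.0 kcal/mol. Over 55 counted reactions of the class: a median of -2.8 kcal/mol, -3.1 kcal/mol to -2.6 kcal/mol for four in five. Among these reactions a correction of -2.8 kcal/mol brought the electronic barrier to the one with zero-point energy, within a margin of 0.3 kcal/mol, in at least four cases in five. For this reaction the median correction gives 45.4 kcal/mol, the computed barrier 45.2 kcal/mol: a gap of 0.2 kcal/mol, inside the margin.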